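The reaction as drawn is `C=[C:7]=[CH2:9].[H]/N=C\[CH2:2][NH2:8]>>[H]/N=C\[CH:2]=[N:8]\[H].C=[CH:7][CH3:9]`, and the groups at its reacting atoms can be read directly: C2 is a methylene carbon between the amino nitrogen N8 and the carbon of an imine group, while C7 is the central carbon of allene, doubly bonded to the methylene end C9 and to a second methylene end. In this step, as in every member of its class, two carbon-hydrogen bonds form, a carbon-hydrogen bond breaks, a hydrogen-nitrogen bond breaks, a carbon-nitrogen single bond becomes a double bond and a carbon-carbon double bond becomes a single bond; the members are steps that start from two molecules, all from a public data set and recomputed here. In the steps of one class the same bonds change and the same ones share an atom; the members have at most 10 non-hydrogen atoms.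

The imine group ends in a nitrogen bearing one hydrogen, and its carbon, which also bears one hydrogen, is bonded directly to C2. C2 carries two hydrogens, H2 among them, and N8 carries two, H8 among them. H2 moves from C2 to C7: C2-H2 breaks and C7-H2 forms. H8 moves from N8 to C9: H8-N8 breaks and C9-H8 forms. C2-N8 rises to a double bond, and C9-C7 drops to a single bond. At the saddle point the reacting atoms form a ring of six atoms: C2, H2, C7, C9, H8 and N8. The products are a chain with imine groups on two adjacent carbons, C2 and N8 each bearing one hydrogen, and propene, whose C7 bears the former H2 and whose C9 is a methyl carbon carrying the former H8.

Counted from the separated molecules: electronic energies, gas phase, geometries from B3LYP-D3(BJ)/def2-SVP throughout. This step's barrier is 35.0 kcal/mol at B3LYP/def2-SVP and 29.6 kcal/mol at B3LYP-D3(BJ)/def2-SVP: it moves by -5.4 kcal/mol. That move has a median of -5.6 kcal/mol in its class (62 steps computed alike) and runs from -6.9 kcal/mol to -4.6 kcal/mol in eight of ten: this step lies inside that span. Take the barrier at B3LYP/def2-SVP of a next step computed alike and add the median of its class; the barrier at B3LYP-D3(BJ)/def2-SVP should lie within 1.3 kcal/mol of that: of the steps counted, eight of ten or more bear that out. Taken as it is, this step's barrier at B3LYP/def2-SVP misses the one at B3LYP-D3(BJ)/def2-SVP by 5.4 kcal/mol; the sum with the median, 29.4 kcal/mol, is 0.2 kcal/mol off, within the allowance. The 62 steps counted include this step.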